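In `C[B:9](C)[CH2:5][C:7](c1cccc(Cl)c1)=[O:8]>>C[B:9](C)[O:8][C:7](c1cccc(Cl)c1)=[CH2:5]`, B9-O8 forms. In the same step, B9-C5 breaks. C5-C7 rises to a double bond and C7-O8 drops to a single bond. The reactant, `C[B:9](C)[CH2:5][C:7](=[O:8])c1cccc(Cl)c1`, is a ketone: its carbonyl carbon C7 is double-bonded to O8 and joined to an aryl ring and to the methylene carbon C5, and C5 in turn carries boron. The product, `C=C(OB(C)C)c1cccc(Cl)c1`, is a boron enolate, with boron on oxygen and a carbon-carbon double bond that ends in a methylene group.

The step drawn here, read from left to right, is a 1,3-shift of boron from carbon to oxygen in an alpha-boryl ketone.

One molecule goes in and one comes out, and the two are isomers. Read atom by atom, the change concerns four atoms: B9, C5, C7 and O8. They lie along one chain, and boron changes its end of that chain: B9 stands at the C5 end of the sequence O8, C7, C5 in the reactant and at the O8 end in the product. As drawn, boron is three-coordinate on both sides of the arrow, and it carries two methyl groups on both sides, bonded to C5 as its third partner in the reactant and to O8 in the product. O8 is bonded to C7 alone in the reactant, and in the product it bridges C7 and B9. C5 bears two hydrogens on both sides, and no hydrogen changes its place. C7 keeps the aryl ring throughout. That ring is the one substituted group next to the reacting atoms: it carries a chlorine at the meta position, counted from the ring carbon attached to C7, and the chlorine itself stands on none of the four reacting atoms. Neither side of the arrow carries a formal charge.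

A bond's progress is the share made of its change in Wiberg bond order from end to end of the path; the energies, electronic, in the gas phase, at B3LYP-D3(BJ)/def2-SVP, count from the minimum at the reactant end of the path. This step's barrier is 8.2 kcal/mol and its reaction energy -18.4 kcal/mol. At the saddle point B9-O8 measures 1.56 Å (bond order 0.72) and B9-C5 measures 1.89 Å (bond order 0.54). The 59 steps of its class, computed alike, have a median of 52% for how far the two forming and breaking bonds have come at the saddle point, and eight of ten lie between 49% and 54%; here it is 51% on the mean: this step lies inside that span. These steps split at their median reaction energy, -13.4 kcal/mol: the more downhill half has its saddle points at a median of 51%, the other half at 52%: within a point of each other: in this class the two halves do not part; this step is of the more downhill half. Three classes, computed alike and ordered by their median reaction energies, each with that median and, behind it, the median of how far the bonds have come at its saddle points: 30 steps of the kind a gas-phase four-centre addition of a single alcohol molecule across the two carbons of a ketene: -38.7 kcal/mol, 46%; this step's own class, 59 steps: -13.4 kcal/mol, 52%; 37 steps of the kind a five-centre loss of nitrous acid from a nitroalkane: +18.9 kcal/mol, 61%. Over the steps of this step's class the bond in B9-O8's place is the further along at the saddle point in 51 of every 100, the one in B9-C5's place in 0; in 49 the two are level or no call can be made; in this step B9-O8 is the further along. Within 3 points of the median of this step's class: there lie eight of ten or more of its steps, and so much a next step of the class has to allow for.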